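Two lactones are drawn, `CC[C:3]1=[C:5](Cl)[CH2:1][O:4][C:9](=O)[CH2:6]1` and `CO[C:3]1=[C:5](Cl)[CH2:1][O:4][C:9](=O)[CH2:6]1`, and each has a ring of six atoms. In each, C3 carries the varied group, ethyl in one member and methoxy in the other. C5 carries chlorine, and a double bond joins C3 to C5. C3 is also bonded to C6, and C6 to the carbonyl carbon C9. O4 links C9 to C1, and C1 is bonded to C5.

What has to happen to these rings? For the ethyl member the step runs `CC[C:3]1=[C:5](Cl)[CH2:1][O:4][C:9](=O)[CH2:6]1>>CC[C:3]([C:5](Cl)=[CH2:1])=[CH2:6].O=[C:9]=[O:4]`, and the methoxy member carries the same labels. Two bonds break, C6-C9 and C1-O4, and carbon dioxide leaves a diene behind. C6-C3, C5-C1 and O4-C9 each rise to a double bond, and C3-C5 drops to a single bond. The varied group stands on neither breaking bond: it sits on C3, next to C6, one end of the breaking C6-C9 bond.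

What should a group on C3 do to the barrier? The forecaster reasoned that C1-O4 would stretch ahead of C6-C9. It reasoned that positive charge would then spread over the allyl unit of C1, C5 and C3. A lone pair on the methoxy oxygen should feed that charge directly, while an ethyl group could offer only weak help. The forecaster concluded that the methoxy member would have the lower barrier, and it guessed the size of the gap too.

Unless something else is named, an energy here is an electronic energy at ωB97M-V/def2-TZVP on geometries from B3LYP-D3(BJ)/def2-SVP in the gas phase, and a barrier is counted from the reactant at its lowest located minimum. The blind forecast that the methoxy member would have the lower barrier holds: the barrier in electronic energy above the reactant at its lowest located minimum at ωB97M-V/def2-TZVP//B3LYP-D3(BJ)/def2-SVP in the gas phase for the ethyl member, 45.3 kcal/mol, is higher than that for the methoxy member, 35.8 kcal/mol. As for the size of the gap, the blind forecast of 3.0 kcal/mol for the gap by which the methoxy member would lie below the other, both barriers taken in electronic energy above the reactant at its lowest located minimum at ωB97M-V/def2-TZVP//B3LYP-D3(BJ)/def2-SVP in the gas phase, came out 6.5 kcal/mol too small.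

The barrier in electronic energy above the reactant at its lowest located minimum at ωB97M-V/def2-TZVP//B3LYP-D3(BJ)/def2-SVP in the gas phase of the ethyl member lies 9.5 kcal/mol above that of the methoxy member.

What do the breaking bonds look like at each transition state? C3 stands next to C6, and the bond to ask about next is C6-C9. Bond orders are Wiberg bond orders in the IAO basis, at B3LYP-D3(BJ)/def2-SVP. The share of its change in bond order that C6-C9 has made at the transition state of the ethyl member, 35%, is larger than that at the transition state of the methoxy member, 25%, and C6-C9 at the transition state of the ethyl member, 1.75 Å, is longer than that bond at the transition state of the methoxy member, 1.68 Å.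

Then comes the other breaking bond, C1-O4. The two members are about the same in the C1-O4 distance and the share of its change in bond order that C1-O4 has made, all at the transition state. Read member by member, at the transition state of the methoxy member, C6-C9 is less advanced than C1-O4, and C1-O4 is further along than C6-C9 at the transition state of the ethyl member.

Where does each transition state stand between reactant and products? The transition state is central in both members.

Where does each step end? The reaction energy in electronic energy between the separate, relaxed molecules of the two sides at ωB97M-V/def2-TZVP//B3LYP-D3(BJ)/def2-SVP in the gas phase for the methoxy member, -3.0 kcal/mol, is lower than that for the ethyl member, 2.9 kcal/mol.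

Does the C6-C9 distance at the transition state go along with the barrier?

In this pair the lower barrier in electronic energy above the reactant at its lowest located minimum at ωB97M-V/def2-TZVP//B3LYP-D3(BJ)/def2-SVP in the gas phase goes with the shorter C6-C9 distance at the transition state.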